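Question: what has to be made and broken in `[H]/N=N/[C:7](=[O:1])[CH2:6][OH:8]>>[H]/N=N/[CH:7]([OH:1])[CH:6]=[O:8]`, and what barrier does that step carry?

In this step a carbon-hydrogen bond forms, a hydrogen-oxygen bond forms, a carbon-hydrogen bond breaks, a hydrogen-oxygen bond breaks, a carbon-oxygen single bond becomes a double bond and a carbon-oxygen double bond becomes a single bond; the steps of its class, steps that start from one molecule, taken from two public data sets and computed anew, all share this pattern of bonds between the same elements. For the class it counts which bonds change and which of them share an atom, nothing else in the molecule; no member has more than 10 non-hydrogen atoms.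

C7-H6 and O1-H8 have to form, C6-H6 and O8-H8 have to break. The reactant is one open chain, neutral as drawn, with C6 and C7 bonded to each other. C7 is its carbonyl carbon: it bears O1 by a double bond, C6, and a nitrogen-nitrogen double bond whose terminal nitrogen carries a hydrogen. C6 is a methylene carbon holding H6, another hydrogen and the hydroxyl oxygen O8, and H8 sits on O8. Both hydrogens pass from the C6 end of the chain to the C7 end: H6 from C6 to C7, H8 from O8 to O1. C6-O8 rises to a double bond and C7-O1 drops to a single bond. At the saddle point the reacting atoms form a ring of six atoms: C7, O1, H8, O8, C6 and H6. New in the product are a hydroxyl group on C7, which now bears the former H6 as well, and an aldehyde group at C6, with one hydrogen on that carbon.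

On geometries from B3LYP-D3(BJ)/def2-SVP throughout: electronic energies in the gas phase, with barriers from the minimum at the reactant end of the path. From B3LYP-D3(BJ)/def2-SVP to ωB97M-V/def2-TZVP this step's barrier goes from 43.0 kcal/mol to 48.4 kcal/mol: by +5.4 kcal/mol. The 80 steps of its class computed alike show +3.2 kcal/mol in the median for that change, eight of ten between +1.9 kcal/mol and +5.4 kcal/mol: this step lies at the upper edge of that span. The rule to carry over to a next step of this class computed alike: barrier at B3LYP-D3(BJ)/def2-SVP plus the class's median gives the barrier at ωB97M-V/def2-TZVP, within 2.2 kcal/mol for eight of ten or more of the steps counted. If nothing is added, this step's barrier at B3LYP-D3(BJ)/def2-SVP is 5.4 kcal/mol off the one at ωB97M-V/def2-TZVP; the sum with the median, 46.2 kcal/mol, is 2.2 kcal/mol off, within the allowance. This step is one of the 80 steps counted.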